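A: The forecaster could see the structures and which bonds change; it saw no number of the calculation. The step as drawn is `c1(Nc2cccc(C(N/[CH:5]=[C:1](/[O:7][CH2:4][CH:2]=[CH2:9])C)=O)c2)nc(c(s1)C)-c1ccc(Cl)cc1>>c1c(ccc(c1)Cl)-c1c(sc(n1)Nc1cccc(C(N[C@@H:5]([C:1](C)=[O:7])[CH2:9][CH:2]=[CH2:4])=O)c1)C`.

B: What can be read off that drawing?

A: In the reactant O7 joins C1 to C4, and C1 also carries a methyl group. C5 bears the amide nitrogen and is double-bonded to C1. C4 is bonded to C2, and C2 is double-bonded to the methylene end C9. Between the two drawings, C9-C5 forms and C4-O7 breaks. C1-C5 falls to a single bond and O7-C1 becomes a double bond. C2-C4 rises to a double bond and C9-C2 becomes single.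

A: In kind, the step is the Claisen rearrangement of an allyl enol ether.

B: How did the forecaster reason toward a barrier?

A: The forecaster reasoned from the barrier of the unsubstituted parent. It judged the thiazole, the aniline ring and the chlorophenyl group to be spectators. It reasoned that the methyl group on C1 should stabilize the developing carbonyl. It thought the amide nitrogen should make C5 more nucleophilic (a mistake, since that nitrogen's π donation enriches the far carbon, C1) and help the oxygen-allyl cleavage slightly. It also expected some enamide conjugation to be lost. The forecaster concluded that the net effect should be a lowering from the parent value.

B: And the two bonds that form and break?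

A: The forecaster expected C4-O7 to be stretched a little beyond the parent value, because the substituted enol fragment should make a better leaving partner. It expected C9-C5 to remain long. The forecaster pictured a transition state led by bond breaking.

B: Then to the calculation.

A: The neural network potential OrbMol v2 supplied the energies and geometries. The scale is gas-phase electronic energy, from the path's first minimum.

B: How high is the climb?

A: This step has a barrier of 26.7 kcal/mol. The blind guess of 26.0 kcal/mol for the barrier lies 0.7 kcal/mol under the calculated value. The path started from one initial conformer.

B: And the energy between the two sides?

A: The calculation adds a reaction energy of -22.1 kcal/mol from one end of the path to the other.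

B: What of the bonds that only shift in order?

A: GFN2-xTB provided the Wiberg bond orders. The allyl part has a C2-C4 bond order of 1.38 in the transition state and a C9-C2 bond order of 1.55. Around C1 there is an O7-C1 bond order of 1.39 and a C1-C5 bond order of 1.38.

B: Now C4-O7, the bond that breaks.

A: The calculation gives a C4-O7 bond order of 0.43. Its lengths are C4-O7 at 1.43 Å in the path's first minimum and C4-O7 at 1.91 Å at the saddle point. The guess of 1.95 Å for C4-O7 is 0.04 Å longer than the calculated value.

B: And C9-C5, the bond that forms?

A: The computed structures carry a C9-C5 bond order of 0.30. For the distance they have C9-C5 measuring 1.54 Å at the path's end and C9-C5 at 2.25 Å in the transition structure. The forecast of 2.30 Å for C9-C5 is 0.05 Å longer than the calculated value. The potential mimics ωB97M-V/def2-TZVPD. One shift fitted to DFT on steps of this kind lowered the energy of the saddle point by three tenths of a kcal/mol.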